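The bond that forms in `N#Cc1ccc(-c2ccc[c:8](-[c:4]3[n:6][o:7][c:1](=O)[o:3]3)c2)cc1>>N#Cc1ccc(-c2ccc[c:8]([N:6]=[C:4]=[O:3])c2)cc1.O=[C:1]=[O:7]` is C8-N6. The bonds that break are C8-C4, N6-O7 and C1-O3. As drawn, from left to right, this step is a loss of carbon dioxide from a dioxazolone to an isocyanate (the Lossen type). The reactant `N#Cc1ccc(-c2ccc[c:8](-[c:4]3[n:6][o:7][c:1](=O)[o:3]3)c2)cc1` is a chain of three rings: a benzene ring with a cyano group, a central benzene ring, and the dioxazolone. The dioxazolone is a five-membered ring with one nitrogen, two oxygens and two carbons. Going round it, the ring atoms are C4, N6, O7, C1 and O3, and O3 closes back onto C4. C4 is the ring carbon that holds the central benzene ring, through C8, and it stands between N6 and O3. C1 stands between the two ring oxygens O7 and O3 and carries a carbonyl oxygen outside the ring. N6 and O7 are bonded to each other and bear no substituent. C8 is an aromatic carbon of the central benzene ring. The two ring carbons next to C8 each bear a hydrogen, and the cyano-bearing benzene ring is attached meta to C8. On that outer ring the cyano group stands para to the link between the rings.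

Now the account of the step, bond by bond. One bond forms and three break. C8-N6 forms, and this new bond puts the aromatic carbon on nitrogen. C8-C4 breaks, which takes the same aromatic carbon off the ring carbon that held it. N6-O7 breaks and C1-O3 breaks, and with these two the dioxazolone ring is opened at two places. C4-O3 rises to a double bond, and O7-C1 rises to a double bond. The atoms N6, C4 and O3 stay joined as a chain on C8, which gives the isocyanate `N#Cc1ccc(-c2ccc[c:8]([N:6]=[C:4]=[O:3])c2)cc1`. The atoms C1 and O7, with the carbonyl oxygen on C1, leave as carbon dioxide `O=[C:1]=[O:7]`. Counted from the minimum at the reactant end of the path, the energies are electronic, at B3LYP-D3(BJ)/def2-SVP in the gas phase; how far a bond has come is measured by the share made of its change in Wiberg bond order from end to end of the path. The step has a barrier of 42.3 kcal/mol and a reaction energy of -46.3 kcal/mol. The saddle point in numbers: C8-N6 2.15 Å (bond order 0.17), C8-C4 1.53 Å (bond order 0.84), N6-O7 1.93 Å (bond order 0.35) and C1-O3 2.13 Å (bond order 0.20). At the saddle point the four forming and breaking bonds have come 45% of their way on the mean; its class, 65 steps computed alike, has a median of 45%, with eight of ten from 44% to 46%: this step lies at that median. Cut in two at their median reaction energy, -46.0 kcal/mol, these steps stand so: the more downhill half has its saddle points at a median of 45%, the other half at 46%: within a point of each other: in this class the two halves do not part; this step is of the more downhill half. Its class beside two others computed alike, in the order of their median reaction energies; each gives that median and the median of how far the bonds have come at the saddle points: this step's class, 65 steps: -46.0 kcal/mol, 45%; a 1,3-dipolar cycloaddition of an azimine to an alkene, 45 steps: -26.9 kcal/mol, 39%; a [1,5]-sigmatropic hydrogen shift, 508 steps: -3.4 kcal/mol, 49%. Eight of ten or more of the steps of this step's class keep within one point of its median; allow for as much on a next step of the class.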